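Take `COC(=O)[N-:4]/[N+:9](C)=[N:1]/C.c1coc([C:7]#[CH:8])n1>>COC(=O)[N:4]1[N:9](C)[N:1](C)[CH:8]=[C:7]1c1ncco1` and list the work to be done: two bonds have to be made, N1-C8 and N4-C7, and two drawn multiple bonds have to give up order, N1-N9 and C8-C7.

The step drawn here, read from left to right, is a 1,3-dipolar cycloaddition of an azimine to an alkyne.

Start with the nitrogen chain, `C/[N:1]=[N+:9](\C)[N-:4]C(=O)OC`. It is a neutral molecule drawn with two formal charges, minus on N4 and plus on N9. The three nitrogens stand in a row, N4, N9, N1. N4 and N9 are joined by a single bond as drawn, and N9 and N1 by a double bond. Each of the three carries one group: N4 has the methoxycarbonyl group, N9 a methyl group and N1 another methyl group. The two ends of the chain, N4 and N1, are the atoms that take up the new bonds, and they differ in what they carry.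

The other partner is `[CH:8]#[C:7]c1ncco1`, a terminal alkyne. C8 is the end carbon and carries the one hydrogen of the triple bond. C7 carries an oxazole ring, a five-membered ring attached through its carbon between the ring oxygen and the ring nitrogen. That ring stands directly on a reacting atom.

The pairing as drawn puts the methyl-bearing end, N1, on the hydrogen-bearing carbon, C8. The ester-bearing end, N4, goes on the ring-bearing carbon, C7.

Now read the product, `COC(=O)[N:4]1[C:7](c2ncco2)=[CH:8][N:1](C)[N:9]1C`. Every atom of both partners ends up in it, and C8 keeps its hydrogen. A new five-membered ring has closed, made of three nitrogens and two carbons: N4, N9, N1, C8, C7. N1-N9 drops to a single bond. C8-C7 drops to a double bond. N9-N4 is drawn single on both sides of the arrow. The formal charges are gone from the drawing, and each of the three ring nitrogens now has three single bonds. The methoxycarbonyl group stays on N4, the two methyl groups stay on N9 and N1, and the oxazole ring stays on C7, right next to N4 in the new ring.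

Between these two ends lies the saddle point, where the reacting atoms form a ring of five atoms, and the calculation traced the path from there down to both sides. How far have N1-C8 and N4-C7 come at that point, and where does this step stand among others of its kind?

Counted from the complex of the two partners, the energies are electronic, at B3LYP-D3(BJ)/def2-SVP in the gas phase; how far a bond has come is measured by the share made of its change in Wiberg bond order from end to end of the path.

This step's barrier is 14.4 kcal/mol and its reaction energy -54.8 kcal/mol.

At the saddle point N1-C8 measures 1.96 Å (bond order 0.42) and N4-C7 measures 2.43 Å (bond order 0.19).

At the saddle point the two forming bonds have come 28% of their way on the mean; its class, 158 steps computed alike, has a median of 30%, with eight of ten from 28% to 32%: this step lies at the lower edge of that span, within a point of its end.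

These steps split at their median reaction energy, -51.5 kcal/mol: the more downhill half has its saddle points at a median of 29%, the other half at 30%: within a point of each other: in this class the two halves do not part; this step is of the more downhill half.

Beside two other classes computed alike, from the most downhill on, each with its median reaction energy and the median of how far the bonds have come at its saddle points: this step's class, 158 steps: -51.5 kcal/mol, 30%; a 1,3-dipolar cycloaddition of an azide to an alkene, 434 steps: -21.0 kcal/mol, 35%; a Nazarov cyclisation, 34 steps: -2.8 kcal/mol, 45%.

On a next step of this step's class allow for 2 points to either side of the class's median: eight of ten or more of its steps lie within that.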